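`O=[C:2]1[CH2:1][C@@:6](c2ccccc2)(c2ccc(Br)cc2)[O:9]1`

The single change between the two structures is the aryl group beside the phenyl ring on C6: a 4-bromophenyl group in `O=[C:2]1[CH2:1][C@@:6](c2ccccc2)(c2ccc(Br)cc2)[O:9]1` and a 3-cyanophenyl group in `N#Cc1cccc([C@:6]2(c3ccccc3)[CH2:1][C:2](=O)[O:9]2)c1`. Each reactant holds a four-membered ring of three carbons and one oxygen, with a carbonyl group on one ring carbon. Each member gives carbon dioxide and an alkene, `[CH2:1]=[C:6](c1ccccc1)c1ccc(Br)cc1` for the 4-bromophenyl member and `[CH2:1]=[C:6](c1ccccc1)c1cccc(C#N)c1` for the 3-cyanophenyl member. All four ring bonds take part: C6-O9 breaks, C1-C2 breaks, C1-C6 rises to a double bond and O9-C2 rises to a double bond. The varied group is attached directly to C6, an atom that loses its bond to O9 in this step. What does the exchange on C6 do to the barrier? What happens at the two breaking bonds, and where does the step end?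

Energies enter here, and the level is ωB97M-V/def2-TZVP//B3LYP-D3(BJ)/def2-SVP in the gas phase and the energies are given in electronic energy, unless something else is named; a barrier is counted from the reactant at its lowest located minimum. In the calculation, going from the 4-bromophenyl member to the 3-cyanophenyl member raises the barrier in electronic energy above the reactant at its lowest located minimum at ωB97M-V/def2-TZVP//B3LYP-D3(BJ)/def2-SVP in the gas phase by 1.2 kcal/mol, from 34.8 kcal/mol to 36.0 kcal/mol.

Two bonds break at each transition state. C6-O9 ends on the atom that carries the varied group, and C1-C2 sits one atom away from it. The question goes to C6-O9, then to C1-C2. By bond order is meant the Wiberg bond order in the IAO basis, at B3LYP-D3(BJ)/def2-SVP. How far has each bond come in each member? In the optimised structures, C6-O9 is further along than C1-C2 at the transition state of the 4-bromophenyl member, and C6-O9 is further along than C1-C2 at the transition state of the 3-cyanophenyl member. Setting the two structures side by side, the two members are about the same in the C1-C2 distance, the C6-O9 distance, the share of its change in bond order that C1-C2 has made and the share of its change in bond order that C6-O9 has made, all at the transition state. As for the place on the path, the transition state is central in both members.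

The step closes with carbon dioxide beside each alkene, and the reaction energy in electronic energy between the separate, relaxed molecules of the two sides at ωB97M-V/def2-TZVP//B3LYP-D3(BJ)/def2-SVP in the gas phase for the 4-bromophenyl member, -10.7 kcal/mol, and that for the 3-cyanophenyl member, -10.9 kcal/mol, are about the same. At the level of the geometries themselves, the barrier in electronic energy above the reactant at its lowest located minimum at B3LYP-D3(BJ)/def2-SVP in the gas phase for the 3-cyanophenyl member, 28.5 kcal/mol, is higher than that for the 4-bromophenyl member, 27.2 kcal/mol.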